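Student: In `CC[C:6]#[N+:5][CH-:2]/[C:9](C)=[N:1]/c1ccncc1>>CC[c:6]1[n:5][cH:2][c:9](C)[n:1]1-c1ccncc1`, which bonds change, and how high is the barrier?

Tutor: The one bond to be made or broken outright is C6-N1, and it is made. The step drawn here, read from left to right, is a ring closure of a C-imidoyl nitrile ylide to an imidazole. The reactant is an open chain whose backbone runs C6, N5, C2, C9, N1. C6 carries an ethyl group and is triply bonded to N5, which bears the formal positive charge. N5 is singly bonded to C2, a carbon with one hydrogen and the formal negative charge. C2 is singly bonded to C9, which carries a methyl group and is doubly bonded to N1. N1 carries a pyridine ring, attached through the ring carbon opposite the pyridine nitrogen. In the product, the new C6-N1 bond closes a five-membered ring, and the formal charges are gone. C6 now holds N1, N5 and the ethyl group, while N1 holds C6, C9 and the pyridine ring. C2-C9 rises to a double bond, C9-N1 drops to a single bond, and C6-N5, triple in the reactant, is drawn double in the ring.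

Barriers from the reactant at its lowest located minimum, in electronic energy, in the gas phase, on geometries optimised at B3LYP-D3(BJ)/def2-SVP. This step's barrier reads 2.0 kcal/mol at M06-2X/def2-TZVP and 0.8 kcal/mol at ωB97M-V/def2-TZVP, a move by -1.2 kcal/mol. In its class the 77 steps computed alike have a median move of -1.3 kcal/mol; eight of ten moves range from -1.8 kcal/mol to +0.8 kcal/mol: this step lies inside that span. The class moves by -1.3 kcal/mol in the median, by less than its allowance; on a single step the median may help or not; for a next step of this class computed alike, add the class's median to its barrier at M06-2X/def2-TZVP and allow 2.1 kcal/mol either way for the barrier at ωB97M-V/def2-TZVP: among the steps counted the allowance covered eight of ten or more. Left as it stands, this step's 2.0 kcal/mol at M06-2X/def2-TZVP lies 1.2 kcal/mol from its barrier at ωB97M-V/def2-TZVP; the class's median added gives a sum of 0.7 kcal/mol, 0.1 kcal/mol away: within the allowance. The 77 steps counted do not include this step.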